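How high is the barrier of the step `CCC[n:9]1[n:1][n:7][c:4](C(F)(F)F)[n:5]1>>CCC[N-:9][N+:5]#[C:4]C(F)(F)F.[N:1]#[N:7]`, and how far does that number differ from one level of theory to another when the structures are kept from a single optimisation?

Two bonds have to break, C4-N7 and N9-N1, and both belong to the five-membered ring of the reactant. That ring runs from N9 to N1, N7, C4, N5 and back to N9; the propyl chain stands on N9 and the trifluoromethyl group on C4. No bond has to be made between atoms that were apart, and the remaining changes lie on bonds that already exist. N1-N7 leaves as the triple bond of dinitrogen, C4-N5 is drawn as a triple bond in the open-chain product, and N5-N9 stands there between a positive N5 and a negative N9.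

The step drawn here, read from left to right, is a loss of dinitrogen from a 2,5-disubstituted tetrazole to a nitrile imine.

Once both ring bonds are gone, N1 and N7 are bound to each other alone, and the other fragment holds the propyl chain, N9, N5, C4 and the trifluoromethyl group. The drawn structures name what changes, but they give no height. How high does the saddle point stand above the reactant? What does the reaction cost between the separate molecules? And how far do these numbers differ when the energy is taken at another level on the same structures?

The saddle point and the minima on both sides were optimised at B3LYP-D3(BJ)/def2-SVP, and every other level here is a single point on those geometries. The level is B3LYP-D3(BJ)/def2-SVP in the gas phase and the energies are given in electronic energy, unless something else is named; a barrier is counted from the reactant at its lowest located minimum.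

The geometry's own level gives a barrier in electronic energy above the reactant at its lowest located minimum at B3LYP-D3(BJ)/def2-SVP in the gas phase that comes to 45.5 kcal/mol. The step as a whole carries a 26.0 kcal/mol reaction energy in electronic energy between the separate, relaxed molecules of the two sides at B3LYP-D3(BJ)/def2-SVP in the gas phase.

Now take away the dispersion term and keep the basis set, which leads to B3LYP/def2-SVP. The calculation there has a barrier in electronic energy above the reactant at its lowest located minimum at B3LYP/def2-SVP//B3LYP-D3(BJ)/def2-SVP in the gas phase that comes to 45.6 kcal/mol. The two sides of the step are separated by a 22.8 kcal/mol reaction energy in electronic energy between the separate, relaxed molecules of the two sides at B3LYP/def2-SVP//B3LYP-D3(BJ)/def2-SVP in the gas phase. Set against B3LYP-D3(BJ)/def2-SVP, B3LYP/def2-SVP//B3LYP-D3(BJ)/def2-SVP moves the barrier, counted from the reactant at its lowest located minimum, by 0.1 kcal/mol, which counts as about the same, both in electronic energy in the gas phase.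

Three levels remain, and they share a basis set of their own. What does each give for the same saddle point?

The single point with M06-2X/def2-TZVP comes next. It yields a barrier in electronic energy above the reactant at its lowest located minimum at M06-2X/def2-TZVP//B3LYP-D3(BJ)/def2-SVP in the gas phase that comes to 53.1 kcal/mol. Beside that barrier stands a 24.2 kcal/mol reaction energy in electronic energy between the separate, relaxed molecules of the two sides at M06-2X/def2-TZVP//B3LYP-D3(BJ)/def2-SVP in the gas phase. Set against B3LYP-D3(BJ)/def2-SVP, M06-2X/def2-TZVP//B3LYP-D3(BJ)/def2-SVP raises the barrier, counted from the reactant at its lowest located minimum, by 7.5 kcal/mol, both in electronic energy in the gas phase.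

Then comes ωB97M-V/def2-TZVP. This single point yields a barrier in electronic energy above the reactant at its lowest located minimum at ωB97M-V/def2-TZVP//B3LYP-D3(BJ)/def2-SVP in the gas phase that comes to 53.3 kcal/mol. For the two sides of the step it has a 27.0 kcal/mol reaction energy in electronic energy between the separate, relaxed molecules of the two sides at ωB97M-V/def2-TZVP//B3LYP-D3(BJ)/def2-SVP in the gas phase. Set against B3LYP-D3(BJ)/def2-SVP, ωB97M-V/def2-TZVP//B3LYP-D3(BJ)/def2-SVP raises the barrier, counted from the reactant at its lowest located minimum, by 7.8 kcal/mol, both in electronic energy in the gas phase.

The remaining level is ωB97X-D/def2-TZVP. On the same structures the calculation arrives at a barrier in electronic energy above the reactant at its lowest located minimum at ωB97X-D/def2-TZVP//B3LYP-D3(BJ)/def2-SVP in the gas phase that comes to 53.6 kcal/mol. The step as a whole carries a 26.9 kcal/mol reaction energy in electronic energy between the separate, relaxed molecules of the two sides at ωB97X-D/def2-TZVP//B3LYP-D3(BJ)/def2-SVP in the gas phase. Set against B3LYP-D3(BJ)/def2-SVP, ωB97X-D/def2-TZVP//B3LYP-D3(BJ)/def2-SVP raises the barrier, counted from the reactant at its lowest located minimum, by 8.0 kcal/mol, both in electronic energy in the gas phase.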